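The methylthio member: `C=C/[CH:7]=[N+:3](\C)[CH2-:5].CS[C:4]#[CH:9]>>C=C[C@@H:7]1[N:3](C)[CH2:5][CH:9]=[C:4]1SC`

The methoxy member: `C=C/[CH:7]=[N+:3](\C)[CH2-:5].CO[C:4]#[CH:9]>>C=C[C@H:7]1[N:3](C)[CH2:5][CH:9]=[C:4]1OC`

Taken from left to right as drawn, the one reaction is a 1,3-dipolar cycloaddition of an azomethine ylide to an alkyne and so is the other.

The one change between the two structures is the group on C4: a methylthio group, bound through sulfur, in the methylthio member, and a methoxy group, bound through oxygen, in the methoxy member. The left-hand side of each reaction holds two molecules. One is the azomethine ylide: C7 carries a vinyl group and a hydrogen and is double-bonded to N3; N3 carries a methyl group and the formal plus charge and is bonded to C5, a methylene end with the formal minus charge. The other is a terminal alkyne, C4 triple-bonded to C9, with a hydrogen on C9. The right-hand side of each reaction is one neutral molecule with a five-membered ring of N3, C5, C9, C4 and C7. Two bonds are new there: C7-C4 forms and C5-C9 forms, and these close the ring. No bond is gone outright. C7-N3 drops to a single bond, and C4-C9, triple on the left, is double on the right. The changed group stands directly on C4, an atom whose bonds change, on both sides: on an alkyne carbon at the left, on a ring carbon bonded to C7 and C9 at the right.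

A difference of 1.0 kcal/mol or less is too close to call; above that, the lower reaction energy is the more negative or less positive one; both reaction energies are defined alike: the difference between the separate, relaxed molecules of the two sides, with the left-hand side subtracted; the structures of reactants and products were optimised once, at B3LYP-D3(BJ)/def2-SVP, and both levels use them; what is compared throughout is the electronic reaction energy in the gas phase.

At B3LYP-D3(BJ)/def2-SVP the methylthio member shows a reaction energy of -80.7 kcal/mol, the methoxy member one of -87.7 kcal/mol: the methoxy member is lower in reaction energy by 7.0 kcal/mol.

The reaction energies at ωB97M-V/def2-TZVP are -85.9 kcal/mol (the methylthio member) and -93.7 kcal/mol (the methoxy member); the methoxy member's reaction energy is the lower of the two, by 7.8 kcal/mol.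

On paper, the methoxy member's reaction forwards and the methylthio member's backwards add up to an exchange, whose energy is the methoxy member's reaction energy less the methylthio member's.

On going from B3LYP-D3(BJ)/def2-SVP to ωB97M-V/def2-TZVP the reaction energy of the methylthio member shifts by -5.2 kcal/mol, the one of the methoxy member by -6.0 kcal/mol: the difference goes from -7.0 kcal/mol to -7.8 kcal/mol, a change of 0.8 kcal/mol.

From 374 reactions of this class 545 pairs were formed and counted: a reaction energy shifts by 3.6 kcal/mol in the median, a difference by 0.8 kcal/mol (sizes only); eight in ten differences change by 1.9 kcal/mol at most; a lower member can be named at B3LYP-D3(BJ)/def2-SVP in 468 pairs: at ωB97M-V/def2-TZVP the same member is lower in 447, the other in none, and the call is too close in 21; this pair was itself counted.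

For one more pair from the class, the difference at B3LYP-D3(BJ)/def2-SVP is kept as the estimate at ωB97M-V/def2-TZVP, with 1.9 kcal/mol either way covering eight cases out of ten; in 447 of the 468 ranked pairs the lower member stays the same; for a single reaction energy the median shift is 3.6 kcal/mol, two times the difference's 0.8 kcal/mol or more; agreement between the two settings is counted; the accuracy of either level is a separate matter.

This pair's own difference changes by 0.8 kcal/mol between the two settings, within the rule's 1.9 kcal/mol; the methoxy member stays the lower member, at B3LYP-D3(BJ)/def2-SVP and at ωB97M-V/def2-TZVP.

How often such an estimate holds was counted on some computed cases of the class; for further cases it may hold less often.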